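What sits on or next to the reacting atoms of `FC(F)(F)O/[CH:6]=[CH:1]/[CH2:9][O:4][CH:3]=[CH2:5]`? C6 carries a trifluoromethoxy group and stands at one end of a trans double bond to C1. C1 is joined to the methylene carbon C9, C9 to the ether oxygen O4, and O4 to the vinyl carbon C3, which is double-bonded to the terminal carbon C5.

Which bonds have to change? The reaction as labelled is `FC(F)(F)O/[CH:6]=[CH:1]/[CH2:9][O:4][CH:3]=[CH2:5]>>FC(F)(F)O[C@H:6]([CH2:5][CH:3]=[O:4])[CH:1]=[CH2:9]`. Reading across it, C5-C6 forms and O4-C9 breaks. C3-O4 and C9-C1 each rise to a double bond, while C5-C3 and C1-C6 each drop to a single bond.

If both paths change exactly these bonds, is there a fork at all? There is, and it goes by name. On each path the reacting atoms form a ring of six atoms at the transition state, a boat on one and a chair on the other. The drawn products are mirror images, but each path gives both enantiomers, so the hand shown is arbitrary: as drawn, the boat path ends in `C=C[C@@H](CC=O)OC(F)(F)F` and the chair path in `C=C[C@H](CC=O)OC(F)(F)F`. What has to be known, then, is the height of each barrier.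

What could be said from the structures alone? One would expect a flexible open chain to settle naturally into the chair. The forecaster reasoned that the chair would keep its two three-atom fragments staggered and its two partial bonds apart. The forecaster argued that the boat would force those fragments to eclipse and would bring C1 and C3 close to each other. The forecaster judged that the trifluoromethoxy group would do nothing to rescue the boat. The forecaster expected that the chair path would have the clearly lower barrier. It thought that the margin would be of the size typical for an unconstrained pair of this kind.

Unless something else is named, an energy here is an electronic energy at ωB97M-V/def2-TZVP on geometries from B3LYP-D3(BJ)/def2-SVP in the gas phase, and a barrier is counted from the reactant at its lowest located minimum. On the order of the two paths, the blind forecast that the chair path would have the lower barrier holds: the barrier in electronic energy above the reactant at its lowest located minimum at ωB97M-V/def2-TZVP//B3LYP-D3(BJ)/def2-SVP in the gas phase on the boat path, 37.7 kcal/mol, is higher than that on the chair path, 34.3 kcal/mol. The blind forecast of 6.0 kcal/mol for the gap by which the chair path would lie below the other, both barriers taken in electronic energy above the reactant at its lowest located minimum at ωB97M-V/def2-TZVP//B3LYP-D3(BJ)/def2-SVP in the gas phase, came out 2.6 kcal/mol too large.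

What, then, is the separation itself? The barrier in electronic energy above the reactant at its lowest located minimum at ωB97M-V/def2-TZVP//B3LYP-D3(BJ)/def2-SVP in the gas phase of the boat path lies 3.4 kcal/mol above that of the chair path. In the calculation, the chair path is favoured over the boat path, of the paths computed.

Might the two paths differ in where they end? The reaction energy in electronic energy between the separate, relaxed molecules of the two sides at ωB97M-V/def2-TZVP//B3LYP-D3(BJ)/def2-SVP in the gas phase on the chair path, -18.2 kcal/mol, and that on the boat path, -18.2 kcal/mol, are about the same.

That leaves the transition states themselves, and a sceptic wants a measure before comparing them: the bond orders are of Wiberg's kind, in the IAO basis, at B3LYP-D3(BJ)/def2-SVP. Where on the path do these structures stand? The transition state is central in both paths. And how far have the two bonds that form and break come? The two paths are about the same in the mean share of their change in bond order that the two forming and breaking bonds have made, the share of its change in bond order that C5-C6 has made, the share of its change in bond order that O4-C9 has made and the synchronicity, all at the transition state.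

One question remains for each path taken alone: which of the two bonds has moved on the most? Take the chair to begin with. O4-C9 is further along than C5-C6 at the chair transition state. Then the boat: at the boat transition state, C5-C6 is less advanced than O4-C9.

Finally, does the order of the barriers hang on the level that supplied the geometries? The barrier in electronic energy above the reactant at its lowest located minimum at B3LYP-D3(BJ)/def2-SVP in the gas phase on the chair path, 28.9 kcal/mol, is lower than that on the boat path, 31.6 kcal/mol.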